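The starting molecule is a five-membered ring of two carbons, two adjacent nitrogens and one oxygen; the product is a three-membered ring of two nitrogens and one carbon, with a formyl group on one nitrogen.

`[n:8]1[n:6][cH:5][o:3][cH:2]1>>[N:8]1([CH:2]=[O:3])[N:6]=[CH:5]1`

As drawn, N8-C5 forms and O3-C5 breaks.

Reactant end of the path, transition state, product end: in that order, the labelled atoms' IAO charges, at B3LYP-D3(BJ)/def2-SVP, in e: C5 0.14, 0.16, 0.14; O3 -0.25, -0.48, -0.37; C2 0.14, 0.28, 0.32; N8 -0.20, -0.26, -0.24; N6 -0.20, -0.08, -0.14.

O3 is the ring oxygen of the starting molecule and the formyl oxygen of the product. In the calculation, O3 is more negative at the transition state than at either end of the path: by 0.23 e than at the reactant end, by 0.11 e than at the product end.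

C2 is the carbon that stays bonded to O3 and becomes the formyl carbon; N6 is the nitrogen that stays bonded to C5 and carries the double bond of the small ring. The computed charges show that among the labelled atoms C2 and N6 have become more positive on the way to the transition state, by 0.14 e and 0.12 e, more than any other.

Once more in the order reactant end of the path, transition state, product end, the bonds that change have these Wiberg orders (IAO basis, at B3LYP-D3(BJ)/def2-SVP): N8-C5 0.04, 0.39, 0.98; O3-C5 1.10, 0.12, 0.03; O3-C2 1.10, 1.63, 1.89; C2-N8 1.72, 1.38, 1.05; N8-N6 1.17, 0.63, 0.87.

O3-C5 is the carbon-oxygen bond that opens the five-membered ring, and N8-C5 is the new bond that closes the three-membered ring. By the computed orders, at the transition state O3-C5, which breaks, has gone through 92% of its change in bond order, the most among the bonds that form or break, and N8-C5, which forms, through 37%, the least.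

The transition state has a single imaginary frequency of 462i cm-1; of the stretching of the two forming and breaking bonds in that mode N8-C5 makes up the largest share, 100%.

Added up over the changing bonds that end at one atom, the Wiberg orders at the reactant end of the path, at the transition state and at the product end come to: O3 (O3-C5 and O3-C2): 2.20, 1.75, 1.92, lowest at the transition state; C2 (O3-C2 and C2-N8): 2.82, 3.01, 2.94, at the transition state neither lowest nor highest by as much as 0.10.

Lowest at the transition state, by 0.10 or more against both ends, in 95, neither lowest nor highest by that much in 5, highest in 0: that is how the sum of the orders of an atom's changing bonds stands in every 100 labelled atoms, in the steps computed for this set as this one was, that have two or more such bonds and are more negative at the transition state than at either end of the path; O3 is among the 95 with the lowest sum at the transition state.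

For this passage from the oxygen-containing ring to the formyl-bearing small ring the calculation gives a barrier in electronic energy above the minimum at the reactant end of the path at ωB97M-V/def2-TZVP//B3LYP-D3(BJ)/def2-SVP in the gas phase that comes to 81.4 kcal/mol.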